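`FC(F)(F)OC[C@@:3]1([Cl:9])[N:2]=[N:6]1>>FC(F)(F)OC[C:3][Cl:9].[N:2]#[N:6]`

`CC(=O)C[C@:3]1([Cl:9])[N:2]=[N:6]1>>CC(=O)C[C:3][Cl:9].[N:2]#[N:6]`

The two reactions drawn here belong to one class: read from left to right, each is a loss of dinitrogen from a diazirine to a carbene.

Both the trifluoromethoxy member and the acetyl member start from a three-membered diazirine ring of one carbon and two nitrogen atoms, with a chlorine atom and a methylene carbon on the ring carbon. In the labels of the drawing, the ring carbon is C3, the ring nitrogens are N2 and N6, and the chlorine atom is Cl9. N2 and N6 are joined by a double bond, and each of them is bonded to C3. Two bonds break, C3-N2 and C3-N6, and no bond forms. N2 and N6 leave as dinitrogen, in which they are joined by a triple bond. The other product is a carbene, whose C3 has Cl9 and the methylene carbon as its two neighbours. The one group that differs stands on the methylene carbon. In the trifluoromethoxy member it is joined through an oxygen atom that carries a carbon with three fluorine atoms; in the acetyl member it is joined through a carbonyl carbon that carries a methyl group. The methylene carbon is next to C3, and the changed group stands one atom removed from C3. Each carbene carries its member's group on the methylene carbon, as the diazirine does.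

The level B3LYP-D3(BJ)/def2-SVP and the gas phase hold for every barrier here; both kinds of energy are asked on one set of geometries, optimised at B3LYP-D3(BJ)/def2-SVP, with the harmonic frequencies from there; the zero of both barriers is the reactant at its lowest located minimum; no lower barrier is named where the two lie within 1.0 kcal/mol; the free energies are for 298.15 K, each molecule taken as an ideal gas at 1 atm. In electronic energy the barrier is 31.8 kcal/mol for the trifluoromethoxy member and 35.6 kcal/mol for the acetyl member; the gap is 3.8 kcal/mol, and the lower barrier is the trifluoromethoxy member's. In free energy one finds a barrier of 30.1 kcal/mol for the trifluoromethoxy member and of 32.5 kcal/mol for the acetyl member: the two lie 2.4 kcal/mol apart, and the trifluoromethoxy member has the lower barrier. With the change of the kind of energy the trifluoromethoxy member's barrier moves by -1.7 kcal/mol and the acetyl member's by -3.1 kcal/mol: the gap (the acetyl member's barrier less the trifluoromethoxy member's) goes from +3.8 kcal/mol to +2.4 kcal/mol and so moves by 1.4 kcal/mol. Among 102 counted pairs that 78 reactions of the class form, by size, the median move is 2.3 kcal/mol for a barrier and 0.5 kcal/mol for a gap, and eight gaps of ten move by 1.2 kcal/mol or less; counted over the 60 pairs whose gap is called in electronic energy: the same order in free energy in 50, the other order in none, too close to call in 10; this pair is among those counted. Turning to a further pair of the class, carry the gap over from electronic energy to free energy unchanged and allow 1.2 kcal/mol, which covers eight cases of ten; against a gap's 0.5 kcal/mol, a barrier's own median move is 2.3 kcal/mol: twice as much or more; these numbers are on the change of the kind of energy alone, not on how true the harmonic treatment is. For this pair the gap's move is 1.4 kcal/mol: beyond the 1.2 kcal/mol of eight in ten; and the order stands: the lower barrier is the trifluoromethoxy member's in electronic energy and in free energy.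

How often such an estimate holds was counted on some computed cases of the class; for further cases it may hold less often.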